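`CC(C)[C@@:1](C1CCC1)([C:7](=[O:10])[O-:5])[N+:8](=[O:4])[O-:6]`

I start at C1. It carries an isopropyl group, a cyclobutyl ring, a nitro group through N8 and a carboxylate through C7. That makes four groups on one carbon, with no hydrogen. In the carboxylate, O5 has the formal negative charge and O10 the double bond. N8 carries O4 and O6.

I write the step down: `CC(C)[C@@:1](C1CCC1)([C:7](=[O:10])[O-:5])[N+:8](=[O:4])[O-:6]>>CC(C)/[C:1](C1CCC1)=[N+:8](\[O-:4])[O-:6].[C:7](=[O:10])=[O:5]`. The step drawn here, read from left to right, is a loss of carbon dioxide from a nitroacetate anion.

What has to change? C7-C1 breaks, and no bond forms. C1-N8 rises to a double bond. O5-C7 rises to a double bond as well. N8-O4 drops to a single bond.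

Now the expectation from the structures alone. The forecaster reasoned that the electron pair left on C1 would pass into the nitro group. It expected O4 and O6 to share the negative charge. It thought the transition state should already enjoy much of that gain as the bond lengthened. The forecaster argued that turning the loaded tetrahedral C1 into a planar centre should help too. It concluded that both features should make the barrier easy to cross. The forecaster thought the medium would hold the reaction back a little. It judged that delocalization and the change at C1 should outweigh that. It expected the electronic energy to run clearly downhill once carbon dioxide was free.

Now I need a number for the climb. Unless something else is named, barriers are counted from the reactant at its lowest located minimum and given in electronic energy, in a conductor-like polarizable continuum model of water, at ωB97M-V/def2-TZVP//B3LYP-D3(BJ)/ma-def2-SVP (with p functions on hydrogen); the geometries were optimised in that medium too. The calculation finds a barrier that comes to 20.6 kcal/mol in electronic energy above the reactant at its lowest located minimum at ωB97M-V/def2-TZVP//B3LYP-D3(BJ)/ma-def2-SVP (with p functions on hydrogen) in a conductor-like polarizable continuum model of water. The blind forecast of 21.0 kcal/mol for the barrier in electronic energy above the reactant at its lowest located minimum at ωB97M-V/def2-TZVP//B3LYP-D3(BJ)/ma-def2-SVP (with p functions on hydrogen) in a conductor-like polarizable continuum model of water came out 0.4 kcal/mol too high, which counts as a hit.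

That is one number for this saddle point, and I go on through the kinds of energy. I add zero-point energy and write down a barrier that comes to 19.0 kcal/mol in electronic energy with zero-point energy above the reactant at its lowest located minimum at ωB97M-V/def2-TZVP//B3LYP-D3(BJ)/ma-def2-SVP (with p functions on hydrogen) in a conductor-like polarizable continuum model of water. Enthalpy is next, with a barrier that comes to 19.2 kcal/mol in enthalpy above the reactant at its lowest located minimum at ωB97M-V/def2-TZVP//B3LYP-D3(BJ)/ma-def2-SVP (with p functions on hydrogen) in a conductor-like polarizable continuum model of water. Then comes free energy, and I get a barrier that comes to 18.6 kcal/mol in free energy (harmonic, 1 atm) above the reactant at its lowest located minimum at ωB97M-V/def2-TZVP//B3LYP-D3(BJ)/ma-def2-SVP (with p functions on hydrogen) in a conductor-like polarizable continuum model of water. I change the standard state and have a barrier that comes to 18.6 kcal/mol in free energy (harmonic, 1 M) above the reactant at its lowest located minimum at ωB97M-V/def2-TZVP//B3LYP-D3(BJ)/ma-def2-SVP (with p functions on hydrogen) in a conductor-like polarizable continuum model of water.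

The low modes need a word. Grimme's treatment gives each vibration an entropy between that of a harmonic oscillator and that of a free rotor, the softer the vibration the closer to the rotor, while zero-point energy and enthalpy stay harmonic. With that treatment I note a barrier that comes to 18.6 kcal/mol in free energy (low modes after Grimme, 1 atm) above the reactant at its lowest located minimum at ωB97M-V/def2-TZVP//B3LYP-D3(BJ)/ma-def2-SVP (with p functions on hydrogen) in a conductor-like polarizable continuum model of water. The other standard state gives a barrier that comes to 18.6 kcal/mol in free energy (low modes after Grimme, 1 M) above the reactant at its lowest located minimum at ωB97M-V/def2-TZVP//B3LYP-D3(BJ)/ma-def2-SVP (with p functions on hydrogen) in a conductor-like polarizable continuum model of water.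

Where does the step lead? The path ends with a 10.4 kcal/mol reaction energy in electronic energy between the minima at the two ends of the path at ωB97M-V/def2-TZVP//B3LYP-D3(BJ)/ma-def2-SVP (with p functions on hydrogen) in a conductor-like polarizable continuum model of water. The geometry's own method gives a 7.3 kcal/mol reaction energy in electronic energy between the minima at the two ends of the path at B3LYP-D3(BJ)/ma-def2-SVP (with p functions on hydrogen) in a conductor-like polarizable continuum model of water. I finish with a 15.1 kcal/mol reaction energy in electronic energy between the separate, relaxed molecules of the two sides at ωB97M-V/def2-TZVP//B3LYP-D3(BJ)/ma-def2-SVP (with p functions on hydrogen) in a conductor-like polarizable continuum model of water. The blind forecast of -12.0 kcal/mol for the reaction energy in electronic energy between the separate, relaxed molecules of the two sides at ωB97M-V/def2-TZVP//B3LYP-D3(BJ)/ma-def2-SVP (with p functions on hydrogen) in a conductor-like polarizable continuum model of water came out 27.1 kcal/mol too low.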